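`C[C@@:6]1([CH:5]=O)[CH:3]=[CH:4][CH:7]=[C:2]1Cl>>C[C:6]1=[C:2](Cl)[CH:7]=[CH:4][C@H:3]1[CH:5]=O`

`C[C@:6]1([CH:5]=O)[CH:3]=[CH:4][CH:7]=[C:2]1c1ccoc1>>C[C:6]1=[C:2](c2ccoc2)[CH:7]=[CH:4][C@@H:3]1[CH:5]=O`

As drawn, from left to right, either reaction is a [1,5]-sigmatropic shift of an acyl group around a cyclopentadiene ring.

In both the chloro member and the 3-furyl member, the reactant has a ring of five carbons, C6, C3, C4, C7 and C2, in which C6 is the one saturated ring atom. C6 carries a methyl group and a formyl group, whose carbon is C5, and its two ring neighbours are C3 and C2. The ring double bonds of the reactant are C3-C4 and C7-C2. In both reactions C5-C3 forms and C5-C6 breaks. In the same step C6-C2 and C4-C7 rise to double bonds, and C3-C4 and C7-C2 drop to single bonds. The one group that differs stands on C2: a chlorine atom in the chloro member, a 3-furyl group in the 3-furyl member. C2 neither gains nor loses a bond to any atom; it stands next to C6, the atom that gives up the formyl group, and two ring bonds from C3, the atom that receives it. Each product is again a cyclopentadiene, its saturated ring atom now C3, which bears the formyl group and one hydrogen; the methyl group remains on C6.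

Two barriers that lie 1.0 kcal/mol or less apart count as too close to call; one set of geometries, from B3LYP-D3(BJ)/def2-SVP, serves both levels; electronic energy and the gas phase apply to every barrier here; either member's barrier starts from the reactant at its lowest located minimum.

The chloro member comes to a barrier of 14.0 kcal/mol at B3LYP-D3(BJ)/def2-SVP, the 3-furyl member to one of 16.5 kcal/mol; the gap is 2.5 kcal/mol, and the lower barrier is the chloro member's.

At B3LYP-D3(BJ)/def2-TZVP one finds a barrier of 13.8 kcal/mol for the chloro member and of 16.1 kcal/mol for the 3-furyl member; the gap is 2.3 kcal/mol, and the lower barrier is the chloro member's.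

From B3LYP-D3(BJ)/def2-SVP to B3LYP-D3(BJ)/def2-TZVP the chloro member's barrier moves by -0.2 kcal/mol and the 3-furyl member's by -0.4 kcal/mol; the gap, the 3-furyl member's barrier less the chloro member's, goes from +2.5 kcal/mol to +2.3 kcal/mol: a move of 0.2 kcal/mol.

For the 119 pairs counted in this class, which 98 reactions make up, the median size of a barrier's move is 0.4 kcal/mol, that of a gap's move 0.2 kcal/mol; 0.4 kcal/mol or less is the move of eight gaps in ten; taken over the 33 pairs whose gap is called at B3LYP-D3(BJ)/def2-SVP: the same order at B3LYP-D3(BJ)/def2-TZVP in 30, the other order in none, too close to call in 3; the class's count takes in this pair too.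

As for a further pair of this class, carry the gap over from B3LYP-D3(BJ)/def2-SVP to B3LYP-D3(BJ)/def2-TZVP unchanged and allow 0.4 kcal/mol, which covers eight cases of ten; the barriers themselves move at least twice as far: 0.4 kcal/mol in the median against 0.2 kcal/mol; these numbers are on the change of level alone, not on how true either level is.

This pair's gap moves by 0.2 kcal/mol, within the allowance of 0.4 kcal/mol; the pair's order holds: the chloro member has the lower barrier at B3LYP-D3(BJ)/def2-SVP and at B3LYP-D3(BJ)/def2-TZVP.

How often such an estimate holds was counted on some computed cases of the class; for further cases it may hold less often.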